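The trifluoromethyl member: `C/[CH:4]=[CH:1]/[CH:6]=[CH:9]/Cl.FC(F)(F)[CH:8]=[O:3]>>C[C@H:4]1[CH:1]=[CH:6][C@@H:9](Cl)[O:3][C@@H:8]1C(F)(F)F`

The methyl member: `C/[CH:4]=[CH:1]/[CH:6]=[CH:9]/Cl.C[CH:8]=[O:3]>>C[C@H:4]1[CH:1]=[CH:6][C@@H:9](Cl)[O:3][C@@H:8]1C`

Taken from left to right as drawn, each of the two reactions is a hetero-Diels-Alder reaction of a diene with a heterodienophile.

The trifluoromethyl member and the methyl member share one diene on the left-hand side: a chain of C4, C1, C6 and C9 with double bonds at C4-C1 and C6-C9, a methyl group on C4 and a chlorine atom on C9. Beside the diene stands an aldehyde, whose carbon C8 carries a double bond to O3. The right-hand side of each reaction is a single molecule with a six-membered ring of C4, C1, C6, C9, O3 and C8. Two new bonds close that ring: C4-C8 forms, and C9-O3 forms. Three double bonds are lost: C4-C1 drops to a single bond, C6-C9 drops to a single bond, and C8-O3 drops to a single bond. C1-C6 rises to a double bond. The one group changed is the substituent on C8: a trifluoromethyl group in the trifluoromethyl member, a methyl group in the methyl member. On the left-hand side this group sits directly on C8, an atom whose bonds change. On the right-hand side it sits on C8 as well, a ring atom bonded to C4 and O3.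

Only the level changes; the reaction energies stay electronic and in the gas phase; two reaction energies within 1.0 kcal/mol of each other are too close to call; otherwise the more negative one is named as the lower; the same structures, those optimised at B3LYP-D3(BJ)/def2-SVP, are used at both levels; one definition serves both members: right-hand side less left-hand side, taken between the separate, relaxed molecules of the two sides. For the reaction energy at B3LYP-D3(BJ)/def2-SVP the calculation returns -37.6 kcal/mol for the trifluoromethyl member and -29.5 kcal/mol for the methyl member; the trifluoromethyl member's reaction energy is the lower of the two, by 8.1 kcal/mol. The reaction energies at ωB97M-V/def2-TZVP are -37.5 kcal/mol (the trifluoromethyl member) and -30.4 kcal/mol (the methyl member); the trifluoromethyl member's reaction energy is the lower of the two, by 7.1 kcal/mol. On paper, the methyl member's reaction forwards and the trifluoromethyl member's backwards add up to an exchange, whose energy is the methyl member's reaction energy less the trifluoromethyl member's. As the level changes, the trifluoromethyl member's reaction energy shifts by +0.1 kcal/mol, the methyl member's by -0.9 kcal/mol; the difference reads +8.1 kcal/mol at B3LYP-D3(BJ)/def2-SVP and +7.1 kcal/mol at ωB97M-V/def2-TZVP and so changes by 1.0 kcal/mol. Within the class (1,499 counted pairs from 1,358 reactions), signs aside, the median is 1.3 kcal/mol for a reaction energy's shift and 0.5 kcal/mol for a difference's change, and 1.3 kcal/mol bounds the change in eight pairs out of ten; a lower member is named at B3LYP-D3(BJ)/def2-SVP in 1,075 pairs; at ωB97M-V/def2-TZVP that member stays lower in 960, gives way in 2, and the call is too close in 113; the pairs counted for the class include this pair. If a pair is a new one of this class, estimate the difference at ωB97M-V/def2-TZVP by the one at B3LYP-D3(BJ)/def2-SVP; eight times out of ten the two lie within 1.3 kcal/mol; in 960 of the 1,075 ranked pairs the lower member stays the same; for a single reaction energy the median shift is 1.3 kcal/mol: at least twice a difference's 0.5 kcal/mol; agreement between the two settings is counted; the accuracy of either level is a separate matter. Held against that rule, this pair's difference changes by 1.0 kcal/mol, within the rule's 1.3 kcal/mol; at B3LYP-D3(BJ)/def2-SVP as at ωB97M-V/def2-TZVP, the lower reaction energy belongs to the trifluoromethyl member.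

How often such an estimate holds was counted on some computed cases of the class; for further cases it may hold less often.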